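`C[C:7]#[CH:2].C1CCC([S:5][OH:8])C1>>C[C:7](=[CH2:2])[S@:5](C1CCCC1)=[O:8]`

`C[C:7]#[CH:2].FC(F)(F)c1ccc([S:5][OH:8])cc1>>C[C:7](=[CH2:2])[S@:5](c1ccc(C(F)(F)F)cc1)=[O:8]`

The pair shown is made of two reactions of a single class: from left to right as drawn, a syn addition of a sulfenic acid to an alkyne over five centres, giving the vinyl sulfoxide each time.

Same in both the cyclopentyl member and the 4-(trifluoromethyl)phenyl member: the left-hand side pairs a sulfenic acid with the identical terminal alkyne, which has hydrogen on C2 and a methyl group on C7. In each sulfenic acid, S5 is bonded to O8, and O8 bears H8. The right-hand side is a single molecule each time, a vinyl sulfoxide with C2 as a methylene end.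

Bonds to note for both: C2-H8 and C7-S5 are new on the right, and O8-H8 is lost. C2-C7 is drawn triple on the left and double on the right. The bond between sulfur and oxygen is drawn single on the left and double on the right.

The one changed group is the one on S5. In the cyclopentyl member it is a saturated five-membered carbon ring, bonded to S5 through a ring carbon. In the 4-(trifluoromethyl)phenyl member it is a benzene ring, also bonded to S5 through a ring carbon, with the trifluoromethyl group at the ring position opposite that carbon. Placement, both sides of both reactions: the group stands directly on S5, an atom whose bonds change. The trifluoromethyl group stands further off, out on the ring, away from the atoms whose bonds change.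

Reactants and products keep the structures optimised at B3LYP-D3(BJ)/def2-SVP, at whichever level their energy is computed; lower means more negative or less positive, and a lower member is named only where the two differ by more than 1.0 kcal/mol; the reaction energies compared are electronic ones, for the gas phase; either member's reaction energy is a difference between the separate, relaxed molecules of the two sides: right-hand side less left-hand side.

For the reaction energy at M06-2X/def2-TZVP the calculation returns -28.2 kcal/mol for the cyclopentyl member and -25.0 kcal/mol for the 4-(trifluoromethyl)phenyl member; the two differ by 3.2 kcal/mol, with the cyclopentyl member the lower.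

At ωB97M-V/def2-TZVP the cyclopentyl member shows a reaction energy of -30.9 kcal/mol, the 4-(trifluoromethyl)phenyl member one of -28.5 kcal/mol; the cyclopentyl member's reaction energy is the lower of the two, by 2.4 kcal/mol.

The difference, the 4-(trifluoromethyl)phenyl member's reaction energy less the cyclopentyl member's, is itself a reaction energy: that of a formal exchange, the 4-(trifluoromethyl)phenyl member's reaction run forwards and the cyclopentyl member's run backwards.

The cyclopentyl member's reaction energy shifts by -2.7 kcal/mol between M06-2X/def2-TZVP and ωB97M-V/def2-TZVP; the 4-(trifluoromethyl)phenyl member's shifts by -3.5 kcal/mol; the difference reads +3.2 kcal/mol at M06-2X/def2-TZVP and +2.4 kcal/mol at ωB97M-V/def2-TZVP and so changes by 0.8 kcal/mol.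

The count for this class covers 217 pairs built from 172 reactions: signs aside, the median is 2.9 kcal/mol for a reaction energy's shift and 0.2 kcal/mol for a difference's change, and 0.6 kcal/mol bounds the change in eight pairs out of ten; ranking is possible at M06-2X/def2-TZVP for 139 pairs: at ωB97M-V/def2-TZVP the ranking comes out the same in 132, opposite in none, too close to call in 7; this pair is part of that count.

Looking ahead to the next pair of this class, estimate the difference at ωB97M-V/def2-TZVP by the one at M06-2X/def2-TZVP; eight times out of ten the two lie within 0.6 kcal/mol; the lower member stays the lower in 132 of 139 pairs that can be ranked; single reaction energies are shifted at least twice as much, 2.9 kcal/mol against 0.2 kcal/mol in the median; what is measured is the change of level, not the error of either level.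

Carried over unchanged, this pair's difference would be off by 0.8 kcal/mol, outside the 0.6 kcal/mol allowed; and the cyclopentyl member keeps the lower reaction energy from M06-2X/def2-TZVP to ωB97M-V/def2-TZVP.

How often such an estimate holds was counted on some computed cases of the class; for further cases it may hold less often.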